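`CC(C)O/[CH:8]=[CH:4]\[CH2:7][O:3][CH:1]=[CH2:6]`

C6-C8 forms and O3-C7 breaks in the same step of the reaction `CC(C)O/[CH:8]=[CH:4]\[CH2:7][O:3][CH:1]=[CH2:6]>>CC(C)O[C@H:8]([CH2:6][CH:1]=[O:3])[CH:4]=[CH2:7]`, and four further bonds change order around them: C1-O3 rises to a double bond, C7-C4 rises to a double bond, C6-C1 drops to a single bond and C4-C8 drops to a single bond. The reactant, `[CH2:6]=[CH:1][O:3][CH2:7]/[CH:4]=[CH:8]\OC(C)C`, is an open-chain ether with two carbon-carbon double bonds. Its ether oxygen, O3, joins two carbon chains. On one side, O3 carries C1, a carbon that bears one hydrogen and is double-bonded to the terminal methylene carbon C6. On the other side, O3 carries the methylene carbon C7, which is bonded to C4. C4 bears one hydrogen and is double-bonded to C8. C8 bears one hydrogen and the isopropoxy group, which is attached through its own oxygen. That double bond is drawn Z, with the isopropoxy group and C7 cis across it. Apart from the hydrogens, the isopropoxy group is the one substituent on the reacting chain, and none of its atoms is among the reacting atoms. In chain order, C6, C1, O3, C7, C4 and C8 make up the ring of six atoms at the transition state, and the shape of that ring is a chair. The product, `[CH2:7]=[CH:4][C@@H:8]([CH2:6][CH:1]=[O:3])OC(C)C`, is an open-chain isomer of the reactant: an aldehyde that also carries a terminal vinyl group. O3 is the carbonyl oxygen of the aldehyde group at C1. C6 is a methylene carbon between C1 and C8. C4 and C7 make up the vinyl group, with C7 as its terminal methylene carbon. The isopropoxy group stays on C8. In the product, C8 is a saturated stereocentre with four different substituents: hydrogen, the isopropoxy group, C6 and C4. As drawn, this reaction is a Claisen-type [3,3]-sigmatropic rearrangement of an allyl vinyl or allyl aryl ether, sulfide or amine; a card of that class is counted over 51 such reactions that we have computed ourselves, each with a path that joins its two ends; all of them are computed here along the path that passes through a chair-shaped saddle point, start from a 6-substituted allyl vinyl ether, and vary in the (Z) group on the end carbon of the allyl part. The level is ωB97M-V/def2-TZVP//B3LYP-D3(BJ)/def2-SVP in the gas phase, the energies are electronic, and a barrier counts from the minimum at the reactant end of the path. Eight of ten barriers of the card lie between 31.1 kcal/mol and 34.0 kcal/mol; the median is 32.1 kcal/mol. Tried on its own members, each left out in turn, the median of the others misses the calculated barrier by 1.0 kcal/mol on the mean; 96% of these estimates lie within two kcal/mol. Left out in its turn, this reaction is given 32.2 kcal/mol. The calculation gives a barrier of 31.3 kcal/mol. That lies inside the span of the card's middle eight tenths. The estimate missed by 0.9 kcal/mol, too high; that is about as large as the card's mean error of 1.0 kcal/mol. At the saddle point, C6-C8 measures 2.35 Å to 2.44 Å in eight of ten of the card's reactions, 2.40 Å by the card's estimate and 2.46 Å in the calculation; O3-C7 measures 1.90 Å to 2.01 Å in eight of ten of the card's reactions, 1.96 Å by the card's estimate and 2.04 Å in the calculation. By how far its bonds have changed, this is a central transition state.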